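The bonds to make and break, by atom label, come straight off the drawing: `CC[C:3]#[N+:5][N-:4][CH:7]=[CH2:1]>>CC[C:3]1=[N:5][N:4]=[CH:7][CH2:1]1`. The step drawn here, read from left to right, is a 1,5-electrocyclisation of an N-vinyl nitrile imine.

C3-C1 is the one bond that forms, and it joins the two ends of a chain. C3-N5 drops from a triple to a double bond. C7-C1 drops to a single bond. N4-C7 rises to a double bond. N4-N5 is drawn single on both sides. No bond breaks as drawn, and no hydrogen changes its atom here.

Now the reactant, in chain order: C3, N5, N4, C7, C1. It is open, with no ring anywhere. The nitrile imine part is C3, N5 and N4, and the vinyl group, C7 and C1, stands on N4. C3 bears the ethyl group, and its other bond is the triple bond to N5. N5 carries the formal positive charge and is bonded to C3 and N4. N4 carries the formal negative charge and is bonded to N5 and C7. C7 bears one hydrogen and is doubly bonded to C1. C1 is the methylene end of the vinyl group, with two hydrogens.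

The product is a five-membered ring of C3, N5, N4, C7 and C1, and neither nitrogen carries a formal charge any more. The two ring nitrogens are neighbours and bear no hydrogen. C3 now bears the ethyl group, which stays outside the ring, along with the new bond to C1. C1 is now a ring methylene between C3 and C7, with its two hydrogens, and C7 keeps its one hydrogen.

The geometries come from B3LYP-D3(BJ)/def2-SVP; the barriers, electronic energies in the gas phase, count from the reactant at its lowest located minimum. This step's barrier reads 19.6 kcal/mol at B3LYP/def2-SVP and 17.8 kcal/mol at B3LYP-D3(BJ)/def2-SVP, a move by -1.8 kcal/mol. Of its class 100 steps are computed alike: for them that move has a median of -1.5 kcal/mol, and eight of ten lie between -2.0 kcal/mol and -0.7 kcal/mol: this step lies inside that span. The barrier at B3LYP/def2-SVP with the class's median added came within 0.8 kcal/mol of the barrier at B3LYP-D3(BJ)/def2-SVP in eight of ten or more of these steps: allow for as much on a next step of the class. This step's own sum, 18.1 kcal/mol, misses its barrier at B3LYP-D3(BJ)/def2-SVP by 0.3 kcal/mol: within the allowance; without the median added the miss is 1.8 kcal/mol; this step is one of the 100 steps counted.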